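Notes to self, reading the groups at the reacting atoms straight off the drawing: `[CH2:3]=[O+:4][O-:7].CC(C)[C:9](C)=[CH2:5]>>CC(C)[C@@:9]1(C)[CH2:3][O:4][O:7][CH2:5]1`. As drawn, from left to right, this step is a 1,3-dipolar cycloaddition of a carbonyl oxide to an alkene. The carbonyl oxide `[CH2:3]=[O+:4][O-:7]` is a three-atom chain: C3 carries two hydrogens and a double bond to O4, O4 carries the formal plus charge, and O7 at the other end carries the formal minus charge. The alkene `[CH2:5]=[C:9](C)C(C)C` has a methylene end at C5, and its other alkene carbon, C9, bears a methyl group and an isopropyl group. The product side is one neutral molecule, `CC(C)[C:9]1(C)[CH2:3][O:4][O:7][CH2:5]1`, a saturated five-membered ring with its two oxygens adjacent. C3-C9 is a new bond, joining the chain's carbon end to the alkene carbon with the two groups. O7-C5 is a new bond, joining the terminal oxygen to the methylene end. C3-O4 drops to a single bond, and C9-C5 drops to a single bond. The formal charges on O4 and O7 are gone. Both levels are run on one set of geometries, from B3LYP-D3(BJ)/def2-SVP; the comparison is of electronic energies in the gas phase; reaction energies are differences between the separate, relaxed molecules of the two sides. From B3LYP/def2-SVP to B3LYP-D3(BJ)/def2-SVP this step's reaction energy goes from -59.0 kcal/mol to -65.0 kcal/mol, a shift of -6.0 kcal/mol. In this class, with 241 steps counted, the same change of level shifts the reaction energy by -5.2 kcal/mol in the median, by -6.5 kcal/mol to -4.5 kcal/mol in eight of ten; among those counted, this step lies inside that span. With a further step of this class in hand, the reaction energy at B3LYP-D3(BJ)/def2-SVP is estimated as the one at B3LYP/def2-SVP less 5.2 kcal/mol; the margin is 1.3 kcal/mol, that span's farthest reach from its median; the margin tells how well the one level can stand in for the other in this class, not how accurate either is. For this step the rule yields -59.0 kcal/mol less 5.2 kcal/mol, that is -64.2 kcal/mol; the calculation at B3LYP-D3(BJ)/def2-SVP has -65.0 kcal/mol; the difference, 0.8 kcal/mol, is inside the margin.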